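`C=[CH:8]C.C/[N:2]=[CH:1]/C`

The ring: the reacting atoms C1, N2, H8 and C8 form a ring of four atoms at the transition state, and every bond that changes in this step lies on that ring. H8 is one of the four ring atoms. The reaction as drawn is `C=[CH:8]C.C/[N:2]=[CH:1]/C>>C=[C:8](C)[C@@H:1](C)[NH:2]C`. Two molecules go in. One is `C=[CH:8]C`: C8 is the inner carbon of its double bond, and it carries a methyl group and H8. The other is `C/[N:2]=[CH:1]/C`: C1 and N2 share its double bond, C1 carries a methyl group and a hydrogen, and N2 carries a methyl group. One molecule comes out, `C=[C:8](C)[C@@H:1](C)[NH:2]C`. Reading the two sides against each other gives the list of changes. Two bonds form, C1-C8 and N2-H8. One bond breaks, C8-H8. C1-N2 drops to a single bond. Around the ring, H8 moves from C8 to N2, and C8 is joined to C1. The double bond at C8 stays as drawn, with its methylene end untouched. In the drawn product C1 is a stereocentre, with its methyl group, a hydrogen, N2 and C8 around it, and N2 holds its methyl group, the former H8 and C1.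

That is all the drawing gives, so on to the path. For the numbers, the level is B3LYP-D3(BJ)/def2-SVP in the gas phase and the energies are given in electronic energy, unless something else is named; a barrier is counted from the complex of the two partners. Also, charges are IAO charges and bond orders are Wiberg bond orders in the IAO basis.

Three bonds to watch, C1-C8, N2-H8 and C8-H8: 5% into the stretch of the path in which the bonds change, the electronic energy at B3LYP-D3(BJ)/def2-SVP in the gas phase stands at 44.6 kcal/mol above the complex of the two partners; C1-C8 is 2.28 Å long (bond order 0.05), N2-H8 is 1.84 Å long (0.00), C8-H8 is 1.05 Å long (0.82).

Now the saddle point. Where does the transition state lie? The transition state lies at 50% of the stretch of the path in which the bonds change. How far have the bond changes come there? Judged by how far the bond changes have come at the transition state, 46% on average (under 40% early, over 60% late), the transition state is central; the per cent of the stretch says where it lies on the way, which is another measure. How high is the saddle point? The calculation gives a barrier in electronic energy above the complex of the two partners at B3LYP-D3(BJ)/def2-SVP in the gas phase that comes to 86.3 kcal/mol. Beside it stands a barrier in electronic energy above the complex of the two partners at ωB97M-V/def2-TZVP//B3LYP-D3(BJ)/def2-SVP in the gas phase that comes to 88.1 kcal/mol. The path has a single stage.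

Now C1-C8, N2-H8 and C8-H8 once more: 99% into the stretch of the path in which the bonds change, the electronic energy at B3LYP-D3(BJ)/def2-SVP in the gas phase stands at 21.2 kcal/mol above the complex of the two partners; C1-C8 is 1.95 Å long (bond order 0.85), N2-H8 is 1.03 Å long (0.89), C8-H8 is 2.30 Å long (0.01).

The point at 99% of that stretch is not the path's end: its energy stands 34.9 kcal/mol above the minimum at the product end of the path. For the step as drawn, there is a reaction energy of -13.7 kcal/mol in electronic energy between the minima at the two ends of the path at B3LYP-D3(BJ)/def2-SVP in the gas phase.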